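`O=[C:9]=[CH:7]Cl.O=[C:5]=[CH:4]F`

Chlorine sits on C7 and fluorine on C4, and each of these carbons is drawn with a double bond to a ketene carbon, C9 and C5 in turn: the step as drawn is `O=[C:9]=[CH:7]Cl.O=[C:5]=[CH:4]F>>O=[C:9]1[C@@H:7](Cl)[C:5](=O)[C@@H:4]1F`. As drawn, from left to right, this step is a [2+2] cycloaddition of two ketenes to a cyclobutane-1,3-dione. On the left stand two separate molecules, chloroketene `O=[C:9]=[CH:7]Cl` and fluoroketene `O=[C:5]=[CH:4]F`; on the right stands one molecule, `O=[C:9]1[C@@H:7](Cl)[C:5](=O)[C@@H:4]1F`. Two bonds form, each joining a carbon of one ketene to a carbon of the other. C7-C5 is a new bond, from the chlorine-bearing carbon to the central carbon of the fluoroketene. C9-C4 is a new bond as well, from the central carbon of the chloroketene to the fluorine-bearing carbon. Of the old double bonds, C7-C9 drops to a single bond, and C4-C5 drops to a single bond. These four bonds make up a four-membered ring. The two halogen-bearing carbons sit across that ring from each other, and the product drawing gives C7 and C4 each a defined configuration. Energies, geometries and harmonic frequencies alike come from B3LYP-D3(BJ)/def2-SVP, gas phase; in this class two molecules become one; both reaction energies are taken between the separate, relaxed molecules of the two sides, the reactant side's energy being taken off the product side's. In electronic energy the reaction energy is -37.7 kcal/mol, with zero-point energy -34.2 kcal/mol: this step's correction comes to +3.5 kcal/mol. The correction is a change in zero-point energy, the energy that every vibration keeps even at absolute zero: where two molecules join, part of their translation and rotation turns into new vibrations, which add to the product side's zero-point energy. Over 22,029 computed steps of every class in which two molecules become one (up to 28 non-hydrogen atoms), around a median of +4.5 kcal/mol, four in five of the corrections lie from +3.4 kcal/mol to +5.6 kcal/mol; for a step whose class is not counted, that gives: electronic reaction energy plus 4.5 kcal/mol, margin 1.1 kcal/mol. That margin comes from the classes counted, most of them cycloadditions, and holds less often outside them. +3.4 kcal/mol is the median correction of 52 counted steps of this one class; four in five of them lie from +3.2 kcal/mol to +3.7 kcal/mol; this step lies inside that range. To estimate the reaction energy with zero-point energy of a further step of this class, add 3.4 kcal/mol to its electronic reaction energy and allow 0.3 kcal/mol, as far as that range reaches from the median; it is the correction's spread that the margin measures: how accurate the reaction energy is at this level is another matter. For this step the coarser estimate is -33.2 kcal/mol, the computed value -34.2 kcal/mol: 1.0 kcal/mol away, inside the coarser rule's margin of 1.1 kcal/mol. Worked with the class's median, -37.7 kcal/mol plus 3.4 kcal/mol comes to -34.3 kcal/mol, 0.1 kcal/mol from the computed -34.2 kcal/mol, inside the class's margin of 0.3 kcal/mol; of the two the class's rule lands nearer.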